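Look at the reacting atoms in this reaction and ask what each one carries: `[CH:1]#[N+:3][NH-:2].CC(C)C[CH:7]=[CH2:9]>>CC(C)C[C@H:7]1[CH:1]=[N:3][NH:2][CH2:9]1`. Start with the three-atom partner, `[CH:1]#[N+:3][NH-:2]`, whose chain runs C1, N3, N2. What does C1 carry? One hydrogen, and beyond that only its triple bond to N3. What sits on N3? No group at all: it is bonded to C1 and N2 alone, and it bears the formal plus charge. N2 bears the formal minus charge and one hydrogen. This partner therefore has a hydrogen at each end and no carbon substituent anywhere. Now take the other partner, `[CH2:9]=[CH:7]CC(C)C`. C9 is a methylene end with two hydrogens. C7 carries one hydrogen and the isobutyl group. That group is attached through its own methylene carbon, and the next atom along the chain is the branching carbon with its two methyl groups. So the one substituent on any reacting atom is the isobutyl group on C7.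

The step drawn here, read from left to right, is a 1,3-dipolar cycloaddition of a nitrile imine to an alkene.

What happens to the atoms you have just read off? Two bonds form. C1-C7 is a new bond, joining the carbon end of the three-atom chain to the alkene carbon that carries the isobutyl group. N2-C9 is the other new bond, joining the nitrogen end of that chain to the methylene end of the alkene. C7-C9 drops to a single bond. C1-N3, drawn as a triple bond in the reactant, stands as a double bond in the product, `CC(C)C[C@H:7]1[CH:1]=[N:3][NH:2][CH2:9]1`. The product is a five-membered ring with two adjacent nitrogens, and it is drawn with no formal charges. Walk round it: C7, C1, N3, N2, C9, and back to C7. C1 and N2 each still carry their hydrogen, and C7 still carries the isobutyl group. C7 is now a stereocentre, drawn with one configuration.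

And between the two ends of the path? At the saddle point the reacting atoms form a ring of five atoms. A path was followed from that saddle point down to both ends. How far have C1-C7 and N2-C9 come at that point, and where does this step stand among its like?

At B3LYP-D3(BJ)/def2-SVP in the gas phase: electronic energies, counted from the complex of the two partners; a bond's progress is the share made of its change in Wiberg bond order between the path's two ends. The barrier comes to 10.9 kcal/mol, the reaction energy to -56.9 kcal/mol. The saddle point has C1-C7 at 2.30 Å (bond order 0.27) and N2-C9 at 2.43 Å (bond order 0.23). 25%: so far, on the mean, the two forming bonds have come at the saddle point; over 273 steps of the class, computed alike, the median is 23%, and the middle eight tenths run from 19% to 26%: this step lies at the upper edge of that span, within a point of its end. Of these steps the half with a reaction energy of -56.0 kcal/mol or under has its saddle points at a median of 22%, the other half at 25%: in this class the bonds have come less far at the saddle points of the more downhill steps; this step is of the more downhill half. Its class beside two others computed alike, in the order of their median reaction energies; each gives that median and the median of how far the bonds have come at the saddle points: this step's class, 273 steps: -56.0 kcal/mol, 23%; a 6 pi electrocyclic ring closure, 174 steps: -22.7 kcal/mol, 40%; a 1,3-dipolar cycloaddition of nitrous oxide to an alkene, 71 steps: +0.9 kcal/mol, 42%. A next step of this step's class has 4 points to allow for around the class's median: eight of ten or more of its steps keep within that; less far the more downhill that next step is. At the more reliable ωB97M-V/def2-TZVP the median reaction energy for the 1,3-dipolar cycloaddition of nitrous oxide to an alkene would be about -5 kcal/mol in place of +0.9 kcal/mol, so over half of the steps counted for it are downhill, not uphill.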